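The forecaster thought of one thing on seeing `O=c1c([CH:9]=[O:1])coc2ccc(-c3ccccc3)cc12.O=[C:2]([C@@H]1CCC[N:7]1[C:5]1=[CH:6]CCCC1)[OH:4]>>O=c1c([C@H:9]([OH:1])[C@@H:6]2CCCC/[C:5]2=[N+:7]2/CCC[C@H]2[C:2](=O)[O-:4])coc2ccc(-c3ccccc3)cc12`: the enamine carbon C6 attacking the formyl carbon C9.

This is an addition of a proline enamine to an aldehyde.

What does the drawing itself show? In the reactants C9 carries O1 as a formyl group, C5 and C6 are the doubly bonded ring carbons of the enamine, N7 is bonded to C5, and H4 is bonded to O4 of the acid. In the product C6 is bonded to C9, O1 carries the former H4, O4 is a carboxylate oxygen, and N7 bears a formal positive charge. Two bonds form, C9-C6 and O1-H4, and H4-O4 breaks. C5-C6 drops to a single bond, N7-C5 rises to a double bond, and O1-C9 drops to a single bond.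

What role should the acid play? The forecaster pictured the acid delivering H4 to O1 during the attack on C9.

How high should the barrier be? The forecaster reasoned that the ring carbonyl of the substrate would withdraw electron density and activate the formyl group. It reasoned that the enamine would be a good donor and the acid a fairly strong proton source. Both features should ease the step. Against this, the forecaster argued that nothing around the molecules would stabilise the separating charges. It also assumed that contact between the acid and the aldehyde would stabilise the partners before any reaction. The forecaster concluded with one figure for the barrier.

How should the changing bonds look at the transition state? The forecaster reasoned that O1 could not become an alkoxide without its proton, so proton transfer would have to keep pace with the forming carbon-carbon bond. It expected C9-C6 to be fairly advanced under the acid's assistance. It expected H4-O4 to be clearly stretched, with H4 well along between the two oxygens.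

What is the height of the barrier in the calculation?

The source of geometries and energies is the neural network potential OrbMol v2. Barriers are measured from the complex of the two partners and given as gas-phase free energy (298 K, 1 atm, low modes after Grimme), unless said otherwise.

The calculation gives a barrier of 13.0 kcal/mol. The blind forecast of 13.0 kcal/mol for the barrier turned out right to the printed digit. The step as a whole comes with a reaction energy of 0.8 kcal/mol between the minima at the two ends of the path. Only one starting conformer was followed.

Where does the new carbon-carbon bond stand? The product has a C9-C6 distance of 1.57 Å at the product end of the path. The optimised saddle point has a C9-C6 distance of 1.99 Å at the transition state. The forecast of 2.00 Å for C9-C6 turned out 0.01 Å too long.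

What do the neighbouring bonds show? The Wiberg bond orders come from GFN2-xTB. The carbon frame shows a C9-C6 bond order of 0.44 at the transition state, with a C5-C6 bond order of 1.31 and an N7-C5 bond order of 1.39. The two carbon-oxygen bonds on the list show an O1-C9 bond order of 1.40 and an O4-C2 bond order of 1.25.

Which oxygen holds H4? The saddle point has an O1-H4 bond order of 0.19 and an H4-O4 bond order of 0.64. The product has an O1-H4 distance of 1.00 Å at the product end of the path, and the saddle point has an O1-H4 distance of 1.44 Å at the transition state. H4-O4 at the transition state, 1.05 Å, is shorter than O1-H4, 1.44 Å. The reactant side has an H4-O4 distance of 0.98 Å at the reactant end of the path, and the saddle point has an H4-O4 distance of 1.05 Å at the transition state. The forecast of 1.15 Å for H4-O4 turned out 0.10 Å too long. The potential was trained to reproduce ωB97M-V/def2-TZVPD. A fit to DFT on like steps lowered the energy of the saddle point by three tenths of a kcal/mol.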